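`CC(=O)OC[C:8](=[C:7]=[O:6])[C:3](C)=[O:5].[CH:1]#[CH:4]>>CC(=O)OC[c:8]1[c:7](=[O:6])[cH:4][cH:1][o:5][c:3]1C`

`CCC[C:8](=[C:7]=[O:6])[C:3](C)=[O:5].[CH:1]#[CH:4]>>CCC[c:8]1[c:7](=[O:6])[cH:4][cH:1][o:5][c:3]1C`

As drawn, from left to right, either reaction is a [4+2] cycloaddition of an alpha-oxoketene with an alkyne to a 4H-pyran-4-one.

The single change between the two structures is the group on C8: the acetoxymethyl member carries an acetoxymethyl group there, the propyl member a propyl group. Everything else in the drawings is the same. In each alpha-oxoketene, C8 is doubly bonded to the ketene carbon C7, which carries O6, and singly bonded to C3, the carbon of an acetyl group with its oxygen O5. The other molecule in both members is acetylene, with C1 and C4 as its two carbons. Two bonds form: O5-C1 and C7-C4. Acetylene thus bridges O5 and C7. No bond breaks as drawn. O5-C3 drops to a single bond, C8-C7 drops to a single bond, and C3-C8 rises to a double bond. C1-C4, triple in acetylene, is a double bond in the product. The changed group sits on C8, which makes no new bond, and C8 stands next to C7, which gains one. Each product is a six-membered ring with one ring oxygen, a ketone opposite it, a methyl group on a carbon beside the oxygen, and the changed group on the next carbon round.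

Either member's barrier starts from the separated molecules; at 1.0 kcal/mol or less a gap counts as too close to call; one set of geometries, from the gas phase, serves both media; the numbers compared are electronic energies at B3LYP-D3(BJ)/def2-SVP.

In the gas phase, the acetoxymethyl member has a barrier of 16.9 kcal/mol and the propyl member one of 18.2 kcal/mol: the acetoxymethyl member has the lower one, by 1.3 kcal/mol.

The barriers in a conductor-like polarizable continuum model of acetonitrile are 19.5 kcal/mol for the acetoxymethyl member and 20.9 kcal/mol for the propyl member; between the two lies a gap of 1.4 kcal/mol, the acetoxymethyl member being the lower.

The change from the gas phase to the conductor-like model of acetonitrile moves the acetoxymethyl member's barrier by +2.6 kcal/mol and the propyl member's by +2.7 kcal/mol; with its sign, as the propyl member's barrier less the acetoxymethyl member's, the gap reads +1.3 kcal/mol and then +1.4 kcal/mol: a move of 0.1 kcal/mol.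

Among 299 counted pairs that 216 reactions of the class form, 2.6 kcal/mol is the median size of a barrier's move and 0.4 kcal/mol that of a gap's; eight of ten gaps move by 0.7 kcal/mol or less; 196 of the pairs have a gap that is called in the gas phase: in the conductor-like model of acetonitrile the order is kept in 170 of these, turned round in 2 and too close to call in 24; this pair is one of those counted.

Where a further pair of the class comes in, carry the gap over from the gas phase to the conductor-like model of acetonitrile unchanged and allow 0.7 kcal/mol, which covers eight cases of ten; a barrier by itself moves by 2.6 kcal/mol in the median, at least twice as far as a gap (0.4 kcal/mol); these numbers are on the change of medium alone, not on how true the continuum model is.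

The gap of this pair moves by 0.1 kcal/mol, which lies within the 0.7 kcal/mol of eight in ten; the order of the two holds, with the acetoxymethyl member the lower in the gas phase as in the conductor-like model of acetonitrile.

How often such an estimate holds was counted on some computed cases of the class; for further cases it may hold less often.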